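Which bonds have to be made and broken in `c1cc([N+:10](=[CH2:8])[CH-:2]/[CH:9]=[CH:5]\[CH3:6])co1>>c1cc([N:10]([CH3:8])/[CH:2]=[CH:9]\[CH:5]=[CH2:6])co1`, and what does the calculation say of this step?

One bond has to be made, H6-C8, and one has to be broken, H6-C6. As drawn, from left to right, this step is a [1,6] shift of hydrogen from a methyl group, cis to the dipole on the far carbon of the vinyl group, to the methylene end of a vinyl azomethine ylide, giving an N-methyl-1-aminodiene.

The left side is `[CH2:8]=[N+:10]([CH-:2]/[CH:9]=[CH:5]\[CH3:6])c1ccoc1`, a molecule that is neutral overall and carries two formal charges, plus on N10 and minus on C2. A furan ring, five-membered with one oxygen, stands on N10. N10 is drawn with a double bond to the methylene carbon C8. From the carbanion carbon C2 a chain of four carbons runs through C9 and C5 to the methyl carbon C6, and the double bond of that chain lies between C9 and C5. The right side is `[CH2:6]=[CH:5]/[CH:9]=[CH:2]\[N:10]([CH3:8])c1ccoc1`, a tertiary amine with no formal charges and a diene chain. At the reacting atoms, C6 holds three hydrogens on the left, H6 among them, and two on the right. C8 holds two hydrogens on the left and three on the right, the former H6 among them. C8 is a methyl carbon on the right, and C6 is the methylene end of the diene. N10-C8 drops to a single bond. C9-C2 rises to a double bond, C5-C9 drops to a single bond, and C6-C5 rises to a double bond.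

The two reaction energies told here are taken between the reactant and the product, each at its lowest located minimum, as the product side's energy less the reactant side's; geometries, harmonic frequencies and energies are all computed at B3LYP-D3(BJ)/def2-SVP in the gas phase; the class is one in which one molecule becomes another; for the free energies every species is an ideal gas at 1 atm and 298.15 K; the entropy term is minus the temperature times the change of entropy, product side less reactant side, a plus sign for entropy lost. The electronic reaction energy of this step, -25.7 kcal/mol, becomes -24.4 kcal/mol in free energy: the correction amounts to +1.3 kcal/mol. The entropy term, taken alone, is +0.2 kcal/mol: the number of molecules does not change, so translation stays and most of rotation too; the rest of the correction, +1.1 kcal/mol, is zero-point energy and thermal enthalpy. Leaving the class aside and counting all 17,607 computed steps in which one molecule becomes another, none larger than 26 non-hydrogen atoms, the median of the corrections is +0.1 kcal/mol and four in five fall between -1.6 kcal/mol and +3.1 kcal/mol; for a step whose class is not counted, that gives the rule by the count of molecules: the electronic reaction energy as it stands, margin 3.0 kcal/mol. In this one class 127 steps are counted: median correction +1.4 kcal/mol, four fifths of them between +0.3 kcal/mol and +2.5 kcal/mol; the step told here stands inside that range. The class's rule gives a further step's reaction energy in free energy as its electronic reaction energy plus 1.4 kcal/mol, and its margin is 1.1 kcal/mol, that range's farthest reach from its median, which covers at least four in five of the counted steps; both margins are on the correction between the two kinds of energy, neither on the level's own error; this class's margin exceeds half of its median correction (1.1 kcal/mol against 1.4 kcal/mol): four in five counted steps are corrected the same way, by anything from +0.3 kcal/mol to +2.5 kcal/mol, so the class's rule gives the sign rather than the amount. Worked on this step, the rule by the count of molecules keeps -25.7 kcal/mol; the calculation has -24.4 kcal/mol; the two lie 1.3 kcal/mol apart, inside the count's margin of 3.0 kcal/mol. The class's rule on this step: -25.7 kcal/mol plus 1.4 kcal/mol gives -24.3 kcal/mol, which lies 0.1 kcal/mol from the computed -24.4 kcal/mol, inside the class's margin of 1.1 kcal/mol; the nearer estimate is the class's.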